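Before any energy, I look at what hangs on the atoms that have to react. `CC(=O)[CH:4]=[N+:1]=[N-:5]` carries a carbonyl group on C4, the carbon end of its diazo unit, and C4 also holds one hydrogen; N1 is bonded to C4, and N5 ends the chain. `CCS[CH:3]=[CH2:2]` has an ethylthio group on C3, while C2 is a plain methylene end with two hydrogens.

The drawing of the step tells me which atoms meet: `CC(=O)[CH:4]=[N+:1]=[N-:5].CCS[CH:3]=[CH2:2]>>CCS[C@@H:3]1[N:5]=[N:1][C@@H:4](C(C)=O)[CH2:2]1`. Two bonds form, C4-C2 and N5-C3. The product is a five-membered ring of C3, N5, N1, C4 and C2, with the carbonyl group still on C4 and the ethylthio group still on C3. C4-N1 drops to a single bond, and C2-C3 drops to a single bond. The step drawn here, read from left to right, is a 1,3-dipolar cycloaddition of a diazo compound to an alkene.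

The saddle point and the minima on both sides were optimised at B3LYP-D3(BJ)/def2-SVP, and every other level here is a single point on those same geometries. At the saddle point the reacting atoms form a ring of five atoms, and the carbonyl group on C4 is s-trans. For somebody planning this reaction, the open questions are plain. How high is the barrier to this ring closure? How much does that number differ when the level changes and the structures stay put? What is the reaction energy at each level?

What follows is electronic energy at B3LYP-D3(BJ)/def2-SVP in the gas phase, with each barrier counted from the separated molecules, wherever nothing else is named. The shifts come before the barriers themselves, one level at a time. From B3LYP-D3(BJ)/def2-SVP to M06-2X/6-311+G(d,p)//B3LYP-D3(BJ)/def2-SVP the barrier, counted from the separated molecules, rises by 2.9 kcal/mol; both barriers are in electronic energy in the gas phase. The next level carries the same functional on another basis set. From B3LYP-D3(BJ)/def2-SVP to M06-2X/6-31G(d)//B3LYP-D3(BJ)/def2-SVP the barrier, counted from the separated molecules, rises by 1.6 kcal/mol; both barriers are in electronic energy in the gas phase. The last level brings in another functional, on the basis set of the geometry's own level. From B3LYP-D3(BJ)/def2-SVP to PBE0-D3(BJ)/def2-SVP//B3LYP-D3(BJ)/def2-SVP the barrier, counted from the separated molecules, moves by 0.8 kcal/mol: the two values count as about the same; both barriers are in electronic energy in the gas phase.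

Now the barrier heights themselves, in that same order, with the geometry's own level in front. Level after level on the same structures (the saddle point and the minima on both sides, from B3LYP-D3(BJ)/def2-SVP), the barrier in electronic energy above the separated molecules in the gas phase reads 15.1 kcal/mol at B3LYP-D3(BJ)/def2-SVP, 18.0 kcal/mol at M06-2X/6-311+G(d,p), 16.7 kcal/mol at M06-2X/6-31G(d) and 14.3 kcal/mol at PBE0-D3(BJ)/def2-SVP.

Now the energy of the whole step, from the two starting molecules to the ring. For the step as drawn, the calculation gives a -27.4 kcal/mol reaction energy at B3LYP-D3(BJ)/def2-SVP in the gas phase, in electronic energy, between the separate, relaxed molecules of the two sides. Next comes a -31.9 kcal/mol reaction energy at M06-2X/6-311+G(d,p)//B3LYP-D3(BJ)/def2-SVP in the gas phase, in electronic energy, between the separate, relaxed molecules of the two sides. After that stands a -36.2 kcal/mol reaction energy at M06-2X/6-31G(d)//B3LYP-D3(BJ)/def2-SVP in the gas phase, in electronic energy, between the separate, relaxed molecules of the two sides. The last of the four is a -35.5 kcal/mol reaction energy at PBE0-D3(BJ)/def2-SVP//B3LYP-D3(BJ)/def2-SVP in the gas phase, in electronic energy, between the separate, relaxed molecules of the two sides.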